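Bonds to make and break in `N[N:7]=[CH2:5].CC(C)[CH2:6][NH2:3]>>N[NH:7][CH3:5].[H]/[N:3]=[CH:6]/C(C)C`: C5-H3 and N7-H6 form, N3-H3 and C6-H6 break. Two hydrogens change owner. H3 sits on N3 in `CC(C)[CH2:6][NH2:3]` and ends up on C5. H6 sits on C6 in that same molecule and ends up on N7. The molecule receiving both is `N[N:7]=[CH2:5]`, where C5 is a methylene end doubly bonded to N7, and N7 carries an amino group.

Two more bonds belong to the list. C5-N7 drops to a single bond. C6-N3 rises to a double bond. The drawn products are `N[NH:7][CH3:5]` and `[H]/[N:3]=[CH:6]/C(C)C`. The isopropyl group on C6 and the amino group on N7 stay in place as drawn. At the transition state the reacting atoms form a ring of six atoms: N3, H3, C5, N7, H6 and C6. Worth keeping straight for later: H6 is the shared atom of N7-H6 and C6-H6, and H3 is the shared atom of C5-H3 and N3-H3.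

Open questions for these notes. Where on the path does the transition state lie? How high is it? How do the four bonds to hydrogen stand against each other there? And do they change together or one after the other?

Conventions, written down once: the level is B3LYP-D3(BJ)/def2-SVP in the gas phase and the energies are given in electronic energy, unless something else is named; a barrier is counted from the complex of the two partners. Also, bond orders are Wiberg bond orders in the IAO basis.

Now along the path, reading the four bonds to hydrogen at each stop, with a distance and a bond order for each. Here is the stop nearest the reactant end. At 2% of the stretch of the path in which the bonds change the electronic energy at B3LYP-D3(BJ)/def2-SVP in the gas phase is 13.6 kcal/mol above the complex of the two partners, with C5-H3 at 1.93 Å (bond order 0.04), N7-H6 at 1.80 Å (0.07), N3-H3 at 1.03 Å (0.89), C6-H6 at 1.10 Å (0.87).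

Next, the position of the saddle point. The transition state lies at 48% of the stretch of the path in which the bonds change, and judged by how far the bond changes have come, the transition state is central.

What do the four bonds look like at that point? At 48% of the stretch of the path in which the bonds change the electronic energy at B3LYP-D3(BJ)/def2-SVP in the gas phase is 46.3 kcal/mol above the complex of the two partners, with C5-H3 at 1.46 Å (bond order 0.37), N7-H6 at 1.21 Å (0.58), N3-H3 at 1.22 Å (0.56), C6-H6 at 1.48 Å (0.34).

How high is the saddle point? The climb comes out as a barrier in electronic energy above the complex of the two partners at B3LYP-D3(BJ)/def2-SVP in the gas phase that comes to 46.3 kcal/mol. Beside it stands a barrier in electronic energy above the complex of the two partners at ωB97M-V/def2-TZVP//B3LYP-D3(BJ)/def2-SVP in the gas phase that comes to 54.9 kcal/mol.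

Back to the bonds, taking the two that involve N7-H6 and C6-H6 one at a time, each against the pair around H3. For the new bond on N7, at the transition state, C5-H3 is less advanced than N7-H6, and N7-H6 is further along than N3-H3 at the transition state. For the breaking bond on C6, at the transition state, C5-H3 is less advanced than C6-H6, and at the transition state, N3-H3 is less advanced than C6-H6.

Now the question of sequence over the whole stretch. Along the path the bonds change in one stage. Bond by bond, the pair around H6 comes out like this: C6-H6 reaches half of its change at 42% of the stretch of the path in which the bonds change, and N7-H6 reaches half of its change at 43% of that stretch. For the pair around H3, C5-H3 reaches half of its change at 52% of that stretch, and N3-H3 reaches half of its change at 52% of that stretch.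

One more look at the same four bonds, this time near the close of the stretch, on the product side of the saddle point. At 97% of the stretch of the path in which the bonds change the electronic energy at B3LYP-D3(BJ)/def2-SVP in the gas phase is 18.6 kcal/mol above the complex of the two partners, with C5-H3 at 1.12 Å (bond order 0.88), N7-H6 at 1.02 Å (0.87), N3-H3 at 1.84 Å (0.07), C6-H6 at 1.92 Å (0.04). The point at 97% of that stretch is not the path's end: its energy stands 14.7 kcal/mol above the minimum at the product end of the path. The calculation gives a reaction energy in electronic energy between the minima at the two ends of the path at B3LYP-D3(BJ)/def2-SVP in the gas phase that comes to 3.9 kcal/mol.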